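`O=[c:2]1[o:8][n:3][c:6](-[c:1]2ccc(C(F)(F)F)o2)[o:5]1>>O=[C:2]=[O:8].FC(F)(F)c1cc[c:1]([N:3]=[C:6]=[O:5])o1`

`CC(C)(C)Oc1cc[c:1](-[c:6]2[n:3][o:8][c:2](=O)[o:5]2)o1>>CC(C)(C)Oc1cc[c:1]([N:3]=[C:6]=[O:5])o1.O=[C:2]=[O:8]`

Read from left to right, both reactions drawn here are of one class: each is a loss of carbon dioxide from a dioxazolone to an isocyanate (the Lossen type).

Both reactants contain the same five-membered dioxazolone ring, closed by C2, O8, N3, C6 and O5, with a carbonyl oxygen on C2 and a double bond between N3 and C6. In both, C6 carries a furan ring through C1, a furan carbon bonded to the furan oxygen. The bond changes are also the same in both reactions: C1-N3 forms, while C1-C6, N3-O8 and C2-O5 break. C6-O5 rises to a double bond. O8-C2 rises to a double bond too. The furan ring is attached to C6 in the reactant and to N3 in the product, and N3 and C6 stay bonded to each other. The one group that is changed stands on the furan carbon across the furan oxygen from C1: the trifluoromethyl member has a trifluoromethyl group there, and the tert-butoxy member has a tert-butoxy group, attached through its oxygen. That ring carbon is neither a reacting atom nor bonded to one, and the furan oxygen lies between it and C1. The group therefore sits further off from the reacting atoms. Each reaction gives two products: carbon dioxide, made up of C2, O8 and the carbonyl oxygen, and a furan that bears the isocyanate unit N3, C6 and O5 on C1 and keeps its group.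

A gap is called only where it is larger than 1.0 kcal/mol; the zero of both barriers is the reactant at its lowest located minimum; all barriers here are electronic energies from one level, B3LYP-D3(BJ)/def2-SVP; the energies in both media rest on the geometries optimised in the gas phase. For the trifluoromethyl member the barrier in the gas phase is 40.8 kcal/mol, for the tert-butoxy member it is 37.8 kcal/mol; the tert-butoxy member's is the lower by 3.0 kcal/mol. In a conductor-like polarizable continuum model of toluene, the trifluoromethyl member has a barrier of 41.1 kcal/mol and the tert-butoxy member one of 36.3 kcal/mol; the tert-butoxy member's is the lower by 4.8 kcal/mol. From the gas phase to the conductor-like model of toluene the trifluoromethyl member's barrier moves by +0.3 kcal/mol and the tert-butoxy member's by -1.5 kcal/mol; the gap, the tert-butoxy member's barrier less the trifluoromethyl member's, goes from -3.0 kcal/mol to -4.8 kcal/mol: a move of 1.8 kcal/mol. Across 269 counted pairs of 190 reactions in this class, barriers move by 0.4 kcal/mol in the median, gaps by 0.2 kcal/mol, each taken without its sign; in eight of ten pairs the gap moves by 0.5 kcal/mol at most; of the 63 pairs whose gap is called in the gas phase, the order in the conductor-like model of toluene is the same in 54, the reverse in none and too close to call in 9; this pair is among those counted. When a further pair of the class is taken up, carry the gap over from the gas phase to the conductor-like model of toluene unchanged and allow 0.5 kcal/mol, which covers eight cases of ten; against a gap's 0.2 kcal/mol, a barrier's own median move is 0.4 kcal/mol: twice as much or more; how true the continuum model is lies outside these numbers. With 1.8 kcal/mol, the move of this pair's gap lies beyond the allowance of 0.5 kcal/mol; the pair's order holds: the tert-butoxy member has the lower barrier in the gas phase and in the conductor-like model of toluene.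

How often such an estimate holds was counted on some computed cases of the class; for further cases it may hold less often.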